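`CO[C:5]1=[CH:2]C[CH:1]=[CH:4]1.FC(F)(F)[CH:3]=[O:6]`

Six atoms make up the ring in which everything happens: C1, C4, C5 and C2 of the diene `COC1=CCC=C1`, and C3 and O6 of the aldehyde `O=CC(F)(F)F`. With labels the whole change is `CO[C:5]1=[CH:2]C[CH:1]=[CH:4]1.FC(F)(F)[CH:3]=[O:6]>>CO[C:5]1=[CH:4][C@@H:1]2C[C@H:2]1[C@H:3](C(F)(F)F)[O:6]2`. The methoxy group stands on C5, and the trifluoromethyl group stands on C3. Two bonds form in this step. C2-C3 forms as a carbon-carbon bond, and C1-O6 forms as a carbon-oxygen bond. Inside the diene, C2-C5 drops to a single bond and C4-C1 drops to a single bond, while C5-C4 rises to a double bond. In the aldehyde, C3-O6 drops to a single bond. The product `CO[C:5]1=[CH:4][C@@H:1]2C[C@H:2]1[C@H:3](C(F)(F)F)[O:6]2` is bicyclic, with O6 as part of the new bridge, and the transition state has the endo shape.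

What I want to know as somebody who has to plan with this result is simple. How high is the barrier? And which of the several figures that go under that name is meant?

A convention has to come before any figure: barriers are counted from the separated molecules; unless something else is named they are given in electronic energy, in the gas phase, at ωB97M-V/def2-TZVP//B3LYP-D3(BJ)/def2-SVP. For the bare saddle point the calculation finds a barrier of 6.0 kcal/mol in electronic energy above the separated molecules at ωB97M-V/def2-TZVP//B3LYP-D3(BJ)/def2-SVP in the gas phase.

What does the vibrating molecule add to that? Here going from electronic energy to electronic energy with zero-point energy at B3LYP-D3(BJ)/def2-SVP in the gas phase raises the barrier, counted from the separated molecules, by 2.2 kcal/mol. The next kind of energy is the enthalpy. The enthalpy of activation is the difference in heat content between the transition state and the starting materials, with thermal energy included alongside the electronic and zero-point parts. The computed result is a barrier of 7.4 kcal/mol in enthalpy above the separated molecules at ωB97M-V/def2-TZVP//B3LYP-D3(BJ)/def2-SVP in the gas phase.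

Then comes the free energy, which is the kind that a rate goes by. How much does that step change the picture? According to the frequencies, going from electronic energy to free energy (harmonic, 1 atm) at B3LYP-D3(BJ)/def2-SVP in the gas phase raises the barrier, counted from the separated molecules, by 16.2 kcal/mol. In this kind of energy the step has a barrier of 22.2 kcal/mol in free energy (harmonic, 1 atm) above the separated molecules at ωB97M-V/def2-TZVP//B3LYP-D3(BJ)/def2-SVP in the gas phase.

The softest vibrations can be handled in another way. With that treatment the model gives a barrier of 22.5 kcal/mol in free energy (low modes after Grimme, 1 atm) above the separated molecules at ωB97M-V/def2-TZVP//B3LYP-D3(BJ)/def2-SVP in the gas phase.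

What remains is the standard state. With the harmonic treatment one arrives at a barrier of 20.3 kcal/mol in free energy (harmonic, 1 M) above the separated molecules at ωB97M-V/def2-TZVP//B3LYP-D3(BJ)/def2-SVP in the gas phase. With both changes made, the same saddle point carries a barrier of 20.6 kcal/mol in free energy (low modes after Grimme, 1 M) above the separated molecules at ωB97M-V/def2-TZVP//B3LYP-D3(BJ)/def2-SVP in the gas phase.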